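Let us put the step on the board: `Cc1cccc([C@H]2CC[C@](C(=O)O)([C@@H](O)[C@@H](N)C(=O)O)[N@+:2]2([CH2:6][CH:1]=[CH2:5])[O-:9])c1>>Cc1cccc(c1)[C@H]1CC[C@@](C(=O)O)([N:2]1[O:9][CH2:5][CH:1]=[CH2:6])[C@@H](O)[C@@H](N)C(=O)O`. Right away the forecaster reasoned that the step should be strongly exothermic, because the charge separation of the reactant would vanish. It concluded that the transition state should be early and loose.

The drawing shows a [2,3]-sigmatropic shift of an N-allyl amine oxide. In the reactant, N2 carries the positive charge and O9 the negative one; in the product, both atoms are neutral. As drawn, C5-O9 forms and C6-N2 breaks, while C5-C1 becomes single and C1-C6 becomes a double bond. The ring of the reactant has five atoms.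

Now the height of the barrier. The forecaster reasoned from the barrier that a plain allyl amine oxide should have. Two adjustments were expected. The forecaster judged that the substituted ring carbons on N2 should favour cleavage of the allyl bond and lower the barrier slightly. The forecaster argued that the second adjustment should matter more. It reasoned that the carboxylic acid group and the side-chain hydroxyl group should hold O9 tightly in the reactant, and that this should reduce the nucleophilicity of O9. To the forecaster those contacts should weaken as charge leaves O9, and the barrier would end up above the plain case.

For the geometry, the forecaster expected C5-O9 to be long at the transition state, because that state should be early. It expected C6-N2 to be stretched from its normal length, because the positively charged nitrogen should be a good leaving centre.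

We turn to the calculation, and to the energies. For all that follows, barriers start from the reactant-side minimum, in gas-phase electronic energy. The origin of both energies and geometries is the neural network potential OrbMol v2. The calculation gives a 25.4 kcal/mol barrier. The blind forecast of 22.0 kcal/mol for the barrier was 3.4 kcal/mol too low. The step as a whole has a reaction energy of -10.6 kcal/mol, between the minima at either end. The path started from one initial conformer.

Next we ask how far each bond has changed at the transition state. Here the Wiberg bond orders stem from GFN2-xTB. On the board we write a C5-O9 bond order of 0.39 at the saddle and a C6-N2 bond order of 0.35. In the allyl frame we write a C1-C6 bond order of 1.48 and a C5-C1 bond order of 1.45.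

Now the distances, beginning with the bond that breaks. The optimised structures have a C6-N2 distance of 1.50 Å at the reactant end and C6-N2 at 2.05 Å at the transition state. The forecast of 2.00 Å for C6-N2 lay 0.05 Å too short. For the new bond, we note C5-O9 at 1.43 Å at the end of the path and C5-O9 at 2.00 Å at the transition state. The guess of 2.10 Å for C5-O9 turned out 0.10 Å too long. The potential imitates ωB97M-V/def2-TZVPD. A fit to DFT on like steps lowered the energy of the saddle point by three tenths of a kcal/mol. The drawing leaves out a hydrogen bond from a hydroxyl hydrogen to O9, present at all three points.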